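The ring of atoms in which the bonds change belongs to the saddle point of `CS[C:4](=[S:1])[O:7][C@@H:8](C(N)=O)[CH3:6]>>CS[C:4]([SH:1])=[O:7].NC(=O)[CH:8]=[CH2:6]`, and it has six members. As drawn, from left to right, this step is a Chugaev elimination.

The reactant, `CS[C:4](=[S:1])[O:7][C@H:8]([CH3:6])C(N)=O`, is a methyl xanthate. Its thiocarbonyl carbon, C4, carries three atoms of interest: the sulfur S1, drawn with a double bond to C4; the sulfur of a methylsulfanyl group, which stays on C4 throughout; and the oxygen O7, drawn with a single bond to C4. O7 links C4 to C8, a stereocentre. C8 bears one hydrogen, a primary amide group and the methyl carbon C6. C6 bears three hydrogens, and H6 is one of these. None of the bonds of the amide group is among those that change.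

At the saddle point the ring of reacting atoms runs S1, C4, O7, C8, C6, H6, and the amide carbonyl group is s-cis to the forming C6-C8 double bond. Each of the six links of that ring changes. Two bonds break: C6-H6 and C8-O7. One bond forms: S1-H6. The remaining three links keep their atoms bonded. C6-C8 rises to a double bond, O7-C4 rises to a double bond, and C4-S1 drops to a single bond. One molecule becomes two.

The sulfur-bearing product, `CS[C:4](=[O:7])[SH:1]`, now has a thiol hydrogen on S1 and a carbonyl oxygen on C4. The second product, `[CH2:6]=[CH:8]C(N)=O`, is acrylamide: C6 is now a methylene end with two hydrogens, and C8 is no longer a stereocentre.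

Counted from the reactant at its lowest located minimum; in this class one molecule passes through the saddle point; all at B3LYP-D3(BJ)/def2-SVP in the gas phase, the geometries and harmonic frequencies too. Vibrations keep half a quantum each even at absolute zero: the zero-point energy; its change on the way to the saddle point goes into the barrier. This reaction's barrier: 37.7 kcal/mol in electronic energy, 33.8 kcal/mol with zero-point energy; the correction is -3.9 kcal/mol. In the 109 reactions counted for this class the median correction is -4.5 kcal/mol, four in five from -5.2 kcal/mol to -3.6 kcal/mol. Among these reactions a correction of -4.5 kcal/mol brought the electronic barrier to the one with zero-point energy, within a margin of 0.9 kcal/mol, in at least four cases in five. 37.7 kcal/mol less 4.5 kcal/mol leaves 33.2 kcal/mol; computed: 33.8 kcal/mol; the gap, 0.6 kcal/mol, lies inside the margin.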